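`COC(=O)c1ccc([C@@H:4]2[CH:6]=[CH:5][S:7]2)cc1`

Notes to self on this one. The reacting carbon C4 carries an aryl group, a benzene ring with a methyl ester para to the point of attachment, along with one hydrogen, and it is drawn as a stereocentre. Its ring neighbours are S7 and C6. The reaction as drawn is `COC(=O)c1ccc([C@@H:4]2[CH:6]=[CH:5][S:7]2)cc1>>COC(=O)c1ccc(/[CH:4]=[CH:6]/[CH:5]=[S:7])cc1`. The step drawn here, read from left to right, is a four-electron ring opening of a 2H-thiete. The reactant has a four-membered ring of C4, C6, C5 and S7, with a double bond between C5 and C6. S7-C4 breaks, and it is the one bond in the drawing that breaks. C5-C6 drops to a single bond. C6-C4 rises to a double bond. S7-C5 rises to a double bond. The product is an open chain running from the aryl group through C4, C6 and C5 to S7, and S7 is terminal, bonded to C5 alone. C6-C4 is drawn trans, with the aryl group and C5 on opposite sides. C4 bears no stereocentre mark in the product. The geometries are those optimised in the gas phase, and a solvent model enters by single-point energies on them; one level serves throughout, B3LYP-D3(BJ)/def2-SVP, and the energies are electronic; the zero of every barrier is the reactant at its lowest located minimum. The barrier of this step is 15.2 kcal/mol in the gas phase, 14.6 kcal/mol in a conductor-like polarizable continuum model of toluene; that makes a shift of -0.6 kcal/mol. Across the 106 steps counted in this class, the same change of medium shifts the barrier by -0.6 kcal/mol in the median, and by -1.1 kcal/mol to -0.1 kcal/mol in eight of ten; this step is one of the counted; it lies within that span. For a further step that belongs to this class, the barrier in the conductor-like model of toluene is estimated as the one in the gas phase less 0.6 kcal/mol, plus or minus 0.5 kcal/mol (so far does the span reach from its median); the margin is on the shift alone, not on how true the continuum model is; at 0.5 kcal/mol the margin is over half of the median's 0.6 kcal/mol: the rule says which way the barrier shifts rather than how far. Put to this step, the rule gives 15.2 kcal/mol less 0.6 kcal/mol, or 14.6 kcal/mol: to the tenth the barrier computed in the conductor-like model of toluene; without the 0.6 kcal/mol of the rule the gap is 0.6 kcal/mol. B3LYP-D3(BJ)/def2-SVP puts this step's gas-phase barrier too low: on the same geometries ωB97M-V/def2-TZVP gives 22.9 kcal/mol.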